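Question: for the step `CN(C[CH:9](N)[OH:7])[C:4](O)=[O:6]>>CN(C[C:9](N)=[O:7])[CH:4](O)[OH:6]`, how high is the barrier, how long are the changing bonds at the saddle point, and where on the path does the saddle point lie?

The forecaster could see the two drawn structures, the list of bonds that change, the method and the medium. It could see no energy, no optimised geometry and no bond order. The drawn structures say this. The reactant `CN(C[CH:9](N)[OH:7])[C:4](=[O:6])O` carries on C9 an amino group, the hydrogen H9 and the hydroxyl group made of O7 and H7. Further along the chain, beyond a methylene group and a nitrogen that bears a methyl group, stands C4, which has a hydroxyl group and a double bond to O6. In the product `CN(C[C:9](N)=[O:7])[CH:4](O)[OH:6]` the former H9 sits on C4 and the former H7 sits on O6. Two bonds form, C4-H9 and O6-H7, and two bonds break, C9-H9 and O7-H7. C9-O7 rises to a double bond. C4-O6 drops to a single bond. The six reacting atoms C9, H9, C4, O6, H7 and O7 close a ring at the transition state.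

The forecaster pictured a hydride moving from C9 to C4 while a proton passes from O7 to O6. The forecaster reasoned that the amino group on C9 would ease the departure of H9. The forecaster argued that C4 would be a reluctant acceptor, since its nitrogen and its hydroxyl oxygen were thought to stabilise the carbonyl group. It reasoned that a hydrogen passing between two carbons would have poor overlap inside such a ring, and that this should make the climb costly. The forecaster concluded that the amino group should take something off this cost and that the reluctant acceptor should add to it. For the geometry the forecaster expected H9 to stand roughly midway between its two carbons. The forecaster thought that O6 would become basic enough for H7 only as H9 arrives, so O7-H7 should be only slightly stretched. From a midway hydride and a mild energy change the forecaster judged that the transition state would be central.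

Now the calculation, beginning with the geometry. The optimised saddle point has a single imaginary frequency of 1237i cm-1, and the path has a single stage. For the new bond to carbon it shows a C4-H9 distance of 1.36 Å at the transition state, against a C4-H9 distance of 1.11 Å at the product end of the path. The blind forecast of 1.38 Å for C4-H9 at the transition state was 0.02 Å too long, which counts as a hit. The bond that H9 leaves has a C9-H9 distance of 1.56 Å, against a C9-H9 distance of 1.10 Å at the reactant end of the path. On the oxygen side the structure has an O7-H7 distance of 1.10 Å at the transition state, set beside an O7-H7 distance of 0.97 Å at the reactant end of the path. As to this length, the blind forecast of 1.08 Å for O7-H7 at the transition state was 0.02 Å too short, which counts as a hit. The other oxygen stands with an O6-H7 distance of 1.35 Å.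

How far have the bonds come? One convention is needed here: by bond order is meant the Wiberg bond order in the IAO basis, by charge the IAO charge, at B3LYP-D3(BJ)/def2-SVP. For the two bonds of H9, C9-H9 has made 62% of its change in bond order at the transition state and C4-H9 has made 55% of its change in bond order. For the two bonds of H7, O7-H7 has made 37% of its change in bond order and O6-H7 has made 37% of its change in bond order. Over the whole ring, on average the four forming and breaking bonds stand at 48% of their change in bond order. On the place of the saddle point: the blind forecast that the transition state would be central holds: this is a central transition state.

The energy remains. Its convention: the level is ωB97M-V/def2-TZVP//B3LYP-D3(BJ)/def2-SVP in the gas phase and the energies are given in electronic energy, unless something else is named; a barrier is counted from the minimum at the reactant end of the path. The two minima are separated by a 12.1 kcal/mol reaction energy in electronic energy between the minima at the two ends of the path at ωB97M-V/def2-TZVP//B3LYP-D3(BJ)/def2-SVP in the gas phase. The climb to the saddle point comes out as a barrier in electronic energy above the minimum at the reactant end of the path at ωB97M-V/def2-TZVP//B3LYP-D3(BJ)/def2-SVP in the gas phase that comes to 58.5 kcal/mol. The blind forecast of 39.0 kcal/mol for the barrier in electronic energy above the minimum at the reactant end of the path at ωB97M-V/def2-TZVP//B3LYP-D3(BJ)/def2-SVP in the gas phase was 19.5 kcal/mol too low.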